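Bonds at stake in `C[CH2:2][C:6]Cl>>C/[CH:2]=[CH:6]/Cl`: H2-C6 has to form, H2-C2 has to break. As drawn, from left to right, this step is a 1,2-shift of hydrogen in a singlet carbene. Left side, `C[CH2:2][C:6]Cl`: a three-carbon chain with the carbene centre at its end. That centre is C6, drawn with two bonds and carrying the chlorine; it holds no hydrogen. Next to it stands C2, a methylene carbon with a methyl group on it, and H2 is one of the two hydrogens there. Right side, `C/[CH:2]=[CH:6]/Cl`: a propene with chlorine on its end carbon C6, an isomer of the carbene, drawn trans, with the methyl group and the chlorine on opposite sides of the double bond. The former H2 now stands on C6, which then holds chlorine and hydrogen, and C2 is left with one hydrogen beside its methyl group. C2-C6 rises to a double bond. The class is one in which one molecule becomes another; the geometries, the harmonic frequencies and the energies all come from one level, B3LYP-D3(BJ)/def2-SVP in the gas phase; both reaction energies are taken between the reactant and the product, each at its lowest located minimum, the reactant side's energy being taken off the product side's; free energies are for ideal gases at 298.15 K, each species at 1 atm. A correction of +2.0 kcal/mol leads from this step's reaction energy of -60.9 kcal/mol in electronic energy to -58.9 kcal/mol in free energy. By itself the entropy term is +0.7 kcal/mol: no molecule is gained or lost, so little free motion is traded for vibration or back; zero-point energy and thermal enthalpy make up the other +1.3 kcal/mol of the correction. Over all 14,077 computed steps in which one molecule becomes another, whatever their class, none larger than 26 non-hydrogen atoms, the median of the corrections is 0.0 kcal/mol and four in five fall between -1.7 kcal/mol and +2.8 kcal/mol; for a step whose class is not counted, that gives: the electronic reaction energy as it stands, margin 2.8 kcal/mol. In this one class 117 steps are counted: median correction +1.7 kcal/mol, four fifths of them between +0.3 kcal/mol and +2.8 kcal/mol; this step lies inside that range. The class's rule gives a further step's reaction energy in free energy as its electronic reaction energy plus 1.7 kcal/mol, give or take 1.4 kcal/mol, as far as that range reaches from the median; what the margin covers is the correction's spread, not the error of a reaction energy. This step by the coarser rule: -60.9 kcal/mol unchanged, against -58.9 kcal/mol from the calculation, a gap of 2.0 kcal/mol, inside that rule's margin of 2.8 kcal/mol. By the class's rule the estimate is -60.9 kcal/mol plus 1.7 kcal/mol, or -59.2 kcal/mol: a gap of 0.3 kcal/mol to the computed -58.9 kcal/mol, inside that rule's margin of 1.4 kcal/mol; here the class's rule comes nearer.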